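On seeing the structures the forecaster thought of one question: where must each atom go? The reaction as drawn is `[H]/[N:1]=[C:10](N)/[N:3]=[NH+:4]\[CH2-:6].C[CH2:7]O>>C[CH:7](O)[CH2:6][NH:4][N:3]=[C:10](N)[NH2:1]`. Partner A is `[H]/[N:1]=[C:10](N)/[N:3]=[NH+:4]\[CH2-:6]`, which bears N1, N3, N4, C6 and C10, and partner B is `C[CH2:7]O`, which bears H7 and C7. Partner A ends in a methylene carbon, C6, drawn with a negative charge and joined to a positively charged N4. Its C10 carries an amino group beside N1 and N3. Partner B has a methyl group, a hydroxyl group and H7 on C7. Two bonds form, C7-C6 and N1-H7, and one breaks, C7-H7. In the drawing C10-N1 and N3-N4 drop to single bonds and C10-N3 rises to a double bond.

The forecaster pictured one concerted insertion, with C6 moving in on C7 as H7 crossed to N1. It reasoned that N1 would take H7 as a hydride-like hydrogen, and that the lone pair on C6 would then meet the deficiency left at C7. The forecaster argued that a strong, nonpolar carbon-hydrogen bond would make any metal-free insertion demanding. It thought the oxygen lone pair and the methyl group on C7 should soften this only in part. The forecaster assumed that the amino group on C10 would make the reactant comfortable and would make N1 a weaker acceptor. For the hydrogen, the forecaster pictured a position roughly midway between C7 and N1. Breaking and forming should be nearly balanced, and the reorganisation of the chain should be part done. The forecaster concluded that the transition state should be central.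

Now to the calculation. The path runs in one stage, and the saddle point carries a single imaginary frequency of 1732i cm-1.

How far has the hydrogen moved at that point? The bond that breaks starts out as C7-H7 at 1.11 Å at the reactant end of the path, and the saddle point has C7-H7 at 1.40 Å at the transition state. The forecast of 1.35 Å for C7-H7 came out 0.05 Å too short, which counts as a hit. On the receiving side the structure has N1-H7 at 1.34 Å, on the way to N1-H7 at 1.02 Å at the product end of the path. The blind forecast of 1.35 Å for N1-H7 at the transition state came out 0.01 Å too long, which counts as a hit. The new carbon-carbon link stands at C7-C6 at 2.38 Å, and the product has C7-C6 at 1.53 Å at the product end of the path.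

What does the step cost? Unless something else is named, an energy here is an electronic energy at ωB97M-V/def2-TZVP on geometries from B3LYP-D3(BJ)/def2-SVP in the gas phase, and a barrier is counted from the complex of the two partners. Counted from the separated molecules, the climb comes out as a barrier of 33.9 kcal/mol in electronic energy above the separated molecules at B3LYP-D3(BJ)/def2-SVP in the gas phase. Counted from the complex of the two partners, the step asks for a barrier of 45.5 kcal/mol in electronic energy above the complex of the two partners at ωB97M-V/def2-TZVP//B3LYP-D3(BJ)/def2-SVP in the gas phase. The blind forecast of 35.0 kcal/mol for the barrier in electronic energy above the complex of the two partners at ωB97M-V/def2-TZVP//B3LYP-D3(BJ)/def2-SVP in the gas phase came out 10.5 kcal/mol too low.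

Both partners have to change shape to reach the saddle point. Partner A needs 22.6 kcal/mol of electronic energy to distort partner A into its transition-state shape at B3LYP-D3(BJ)/def2-SVP in the gas phase. Partner B needs 29.8 kcal/mol of electronic energy to distort partner B into its transition-state shape at B3LYP-D3(BJ)/def2-SVP in the gas phase. Against these stands an electronic interaction energy of -18.6 kcal/mol between the two distorted partners at the transition state at B3LYP-D3(BJ)/def2-SVP in the gas phase. The step closes with a reaction energy in electronic energy between the minima at the two ends of the path at ωB97M-V/def2-TZVP//B3LYP-D3(BJ)/def2-SVP in the gas phase that comes to -32.0 kcal/mol.

That leaves the look of the saddle point itself. The charges are IAO charges and the bond orders are of Wiberg's kind, in the IAO basis, at B3LYP-D3(BJ)/def2-SVP. The three bonds at the centre of the change show C7-H7 with a bond order of 0.42 at the transition state, N1-H7 with a bond order of 0.43 and C7-C6 with a bond order of 0.23. In the chain that links C6 to N1 the structure has C6-N4 with a bond order of 1.47, C10-N1 with a bond order of 1.35 and C10-N3 with a bond order of 1.41. The motion over the top divides like this: N1-H7 makes up 53% of the stretching of the three forming and breaking bonds in the imaginary mode, and C7-H7 makes up 47% of the stretching of the three forming and breaking bonds in the imaginary mode. C7-C6 makes up 0% of the stretching of the three forming and breaking bonds in the imaginary mode. Along the path C7-H7 and N1-H7 change together. C7-H7 has covered 55% of the way to its product bond order at the transition state, and N1-H7 has covered 51% of the way to its product bond order. C7-C6 has covered 24% of the way to its product bond order. On average the three forming and breaking bonds stand at 43% of their change in bond order. The blind forecast that the transition state would be central holds: the transition state is central.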